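`C[C:9](c1ccccc1)=[CH2:3].FC(F)(F)[C:6](=[O:5])[O:10][OH:4]>>C[C@:9]1(c2ccccc2)[CH2:3][O:4]1.FC(F)(F)[C:6]([OH:5])=[O:10]`

`CC(C)[C:9](C)=[CH2:3].FC(F)(F)[C:6](=[O:5])[O:10][OH:4]>>CC(C)[C@:9]1(C)[CH2:3][O:4]1.FC(F)(F)[C:6]([OH:5])=[O:10]`

The two reactions shown share their class: either one, taken from left to right as drawn, is an epoxidation of an alkene by a peracid (the Prilezhaev reaction).

A single change separates the two drawings: the group on C9 is a phenyl group in the phenyl member and an isopropyl group in the isopropyl member. On the left-hand side of each reaction stand two molecules, an alkene and a peracid. The alkene has a double bond between C3, a terminal methylene carbon, and C9, which also carries a methyl group. The peracid carries a trifluoromethyl group on C6; C6 has a double bond to O5 and a single bond to O10, and O10 is joined to O4, which bears H4. On the right-hand side stand two molecules again, an epoxide and a carboxylic acid. The epoxide is a three-membered ring of C3, C9 and O4. The acid has the former H4 on O5. For both members the right-hand side has three bonds that the left-hand side lacks: C3-O4, C9-O4 and H4-O5. Two bonds of the left-hand side are gone: O4-H4 and O4-O10. The C3-C9 bond drops to a single bond, the C6-O5 bond drops to a single bond, and the O10-C6 bond rises to a double bond. The changed group sits directly on C9, an atom whose bonds change: on the left-hand side on a carbon of the double bond, on the right-hand side on a carbon of the ring.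

Right-hand side less left-hand side, taken between the separate, relaxed molecules of the two sides: that is either member's reaction energy; which member has the lower, that is the more negative, reaction energy is said only for differences above 1.0 kcal/mol; the structures of reactants and products were optimised once, in the gas phase, and both media use them; the four reaction energies are electronic energies, computed at B3LYP-D3(BJ)/def2-SVP.

The phenyl member has a reaction energy of -52.0 kcal/mol in the gas phase, the isopropyl member one of -53.8 kcal/mol, so that the isopropyl member lies 1.8 kcal/mol lower.

In a conductor-like polarizable continuum model of toluene, -53.8 kcal/mol is computed as the reaction energy of the phenyl member, -55.9 kcal/mol as that of the isopropyl member; the two differ by 2.1 kcal/mol, with the isopropyl member the lower.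

Subtracting the phenyl member's reaction energy from the isopropyl member's gives the energy of a formal exchange: the isopropyl member's reaction forwards, the phenyl member's backwards.

The step from the gas phase to the conductor-like model of toluene changes the reaction energy of the phenyl member by -1.8 kcal/mol and that of the isopropyl member by -2.1 kcal/mol; that takes the difference from -1.8 kcal/mol to -2.1 kcal/mol: a change of 0.3 kcal/mol.

Within the class (570 counted pairs from 412 reactions), a pair's difference changes by a median of 0.2 kcal/mol, against 1.5 kcal/mol for a reaction energy alone, both as sizes; in eight pairs out of ten the change is 0.5 kcal/mol or less; a lower member can be named in the gas phase in 314 pairs: in the conductor-like model of toluene the same member is lower in 302, the other in none, and the call is too close in 12; that count includes this pair.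

In the case of one more pair from this class, estimate the difference in the conductor-like model of toluene by the one in the gas phase; eight times out of ten the two lie within 0.5 kcal/mol; the lower member stays the lower in 302 of 314 pairs that can be ranked; single reaction energies are shifted at least twice as much, 1.5 kcal/mol against 0.2 kcal/mol in the median; what is measured is the change of medium, not the error of the continuum model.

In this pair the difference changes by 0.3 kcal/mol, within the rule's 0.5 kcal/mol; and the isopropyl member keeps the lower reaction energy from the gas phase to the conductor-like model of toluene.

How often such an estimate holds was counted on some computed cases of the class; for further cases it may hold less often.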